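In `N#CC[C:6]#[N+:2][S-:4].C/[N:7]=[CH:5]/CC(F)F>>C[N:7]1[C:6](CC#N)=[N:2][S:4][C@H:5]1CC(F)F`, two bonds have to be made, C6-N7 and S4-C5. What gives way is one bond of each of two multiple bonds: C6-N2, triple on the left, is double on the right, and N7-C5 drops to a single bond.

The step drawn here, read from left to right, is a 1,3-dipolar cycloaddition of a nitrile sulfide to an imine.

What stands on the left? The nitrile sulfide is the chain C6, N2, S4, with a formal plus charge on N2 and a formal minus charge on S4. C6 carries a cyanomethyl group. The imine has its double bond between N7 and C5. N7 carries a methyl group, and C5 carries one hydrogen and a methylene linked to a difluoromethyl group.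

What stands on the right? A single molecule with a five-membered ring, running N7, C6, N2, S4, C5 and back to N7, and with no formal charges.

What has become of the reacting atoms? S4 is a ring sulfur with two single bonds, to N2 and C5. N7 has three single bonds, to its methyl carbon, C6 and C5. C5 now bears four different groups, and the product is drawn with one configuration at this stereocentre.

A reaction energy is the difference between the separate, relaxed molecules of the two sides; the geometries come from B3LYP-D3(BJ)/def2-SVP and stay the same at both levels; all energies are electronic energies in the gas phase.

At B3LYP-D3(BJ)/def2-SVP this step's reaction energy is -50.9 kcal/mol; at ωB97M-V/def2-TZVP it is -55.9 kcal/mol: the reaction energy shifts by -5.0 kcal/mol.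

In this class, with 69 steps counted, the shift has its median at -5.4 kcal/mol; -6.8 kcal/mol to -4.4 kcal/mol holds eight of ten; this step, one of those counted, lies inside that span.

As to a further step of the class, take 5.4 kcal/mol off its reaction energy at B3LYP-D3(BJ)/def2-SVP to estimate the one at ωB97M-V/def2-TZVP, allowing 1.4 kcal/mol, that span's farthest reach from its median; such a margin covers the move from one level to the other and says nothing of the error left at the second.

For this step the rule yields -50.9 kcal/mol less 5.4 kcal/mol, that is -56.3 kcal/mol; the calculation at ωB97M-V/def2-TZVP has -55.9 kcal/mol; 0.4 kcal/mol apart, inside the margin.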